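The bonds to be made and broken can be read from the labels of this reaction: `[CH:1]#[N+:5][CH2-:9].CO[C:2](C)=[CH2:8]>>CO[C@@:2]1(C)[CH2:9][N:5]=[CH:1][CH2:8]1`. The step drawn here, read from left to right, is a 1,3-dipolar cycloaddition of a nitrile ylide to an alkene.

The ylide is a chain of three heavy atoms. C1 is a terminal carbon with one hydrogen, joined by a triple bond to N5. N5 carries the formal positive charge and is joined by a single bond to C9, a methylene carbon with two hydrogens that carries the formal negative charge. The alkene has its double bond between C2 and C8. C8 is a methylene end with two hydrogens. C2 has no hydrogen and carries two groups: a methoxy group, joined through its oxygen, and a methyl group.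

Two bonds form, and both run between the two molecules. C1-C8 forms, joining the end of the ylide that bears one hydrogen to the methylene end of the alkene. C9-C2 forms, joining the methylene end of the ylide to the carbon of the alkene that bears the methoxy and methyl groups. C8-C2 drops to a single bond. Nothing leaves: every atom of both molecules is found again in the product.

The product is a neutral five-membered ring made up of C1, C8, C2, C9 and N5, with both formal charges gone. The triple bond of the ylide is now a carbon-nitrogen double bond in that ring, and C1 still bears its hydrogen. C2 now bears the methoxy group, the methyl group, C8 and C9, and it is drawn as a stereocentre of one mirror form.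

The geometries come from B3LYP-D3(BJ)/def2-SVP; the barriers, electronic energies in the gas phase, count from the separated molecules. Between B3LYP-D3(BJ)/def2-SVP and ωB97M-V/def2-TZVP this step's barrier moves by +3.2 kcal/mol: from 12.3 kcal/mol to 15.5 kcal/mol. Of its class 104 steps are computed alike: for them that move has a median of +2.7 kcal/mol, and eight of ten lie between +2.2 kcal/mol and +3.2 kcal/mol: this step lies at the upper edge of that span. In eight of ten or more of these steps the class's median, added to the barrier at B3LYP-D3(BJ)/def2-SVP, gave the barrier at ωB97M-V/def2-TZVP to within 0.5 kcal/mol: on a next step of the class computed alike allow for that much. This step's own sum, 15.0 kcal/mol, misses its barrier at ωB97M-V/def2-TZVP by 0.5 kcal/mol: within the allowance; taken as it is, the barrier at B3LYP-D3(BJ)/def2-SVP misses that at ωB97M-V/def2-TZVP by 3.2 kcal/mol; this step is itself among the 104 steps counted.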